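Read as drawn, the reactant `C/[C:9](=[N:5]\N)[C:1](=O)[NH:3]O` carries its reacting atoms in one short chain. C9 bears a methyl group and is doubly bonded to N5, which in turn carries an amino group. C9 is also joined to the carbonyl carbon C1, and C1 holds the nitrogen N3, which bears one hydrogen and a hydroxyl group. In the product `C[C:9]1([NH:3]O)[N:5](N)[C:1]1=O` the atoms C9, N5 and C1 make up a three-membered ring; the carbonyl oxygen stays on C1, the amino group stays on N5, and N3 with its hydroxyl group now stands on C9 beside the methyl group.

The bookkeeping can be taken from these two drawings. N3-C1 breaks, and N3-C9 forms, so the hydroxyamino group moves from the carbonyl carbon to its neighbour. C1-N5 forms and closes the small ring. C9-N5 drops to a single bond. At the saddle point the reacting atoms C1, N3, C9 and N5 form a ring of four atoms.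

The saddle point and the minima on both sides of it were optimised at B3LYP-D3(BJ)/def2-SVP; each other level enters as a single point on those structures. For the energies a convention is needed: the level is B3LYP-D3(BJ)/def2-SVP in the gas phase and the energies are given in electronic energy, unless something else is named; a barrier is counted from the minimum at the reactant end of the path.

Three questions are open for this one case. What does the dispersion term contribute to the barrier? What does the passage to each of the two other levels do to it? How high does the barrier then stand at each level?

On the dispersion term, at B3LYP-D3(BJ)/def2-SVP, in electronic energy, the D3(BJ) dispersion term moves the barrier, counted from the minimum at the reactant end of the path, by 0.1 kcal/mol, which counts as about the same. For the next level the calculation shows that, set against B3LYP-D3(BJ)/def2-SVP, M06-2X/def2-TZVP//B3LYP-D3(BJ)/def2-SVP lowers the barrier, counted from the minimum at the reactant end of the path, by 3.1 kcal/mol, both in electronic energy in the gas phase. For the remaining level, set against B3LYP-D3(BJ)/def2-SVP, ωB97M-V/def2-TZVP//B3LYP-D3(BJ)/def2-SVP lowers the barrier, counted from the minimum at the reactant end of the path, by 3.7 kcal/mol, both in electronic energy in the gas phase.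

The reaction energy is treated separately, and only two entries are quoted for it. The optimised minima yield a reaction energy in electronic energy between the minima at the two ends of the path at B3LYP-D3(BJ)/def2-SVP in the gas phase that comes to 42.8 kcal/mol. The single points at the last of the levels give a reaction energy in electronic energy between the minima at the two ends of the path at ωB97M-V/def2-TZVP//B3LYP-D3(BJ)/def2-SVP in the gas phase that comes to 37.0 kcal/mol.

What remains is the height of the barrier itself, level by level in the same order: keeping the structures of the saddle point and of the minima on both sides as B3LYP-D3(BJ)/def2-SVP gave them, the barrier in electronic energy above the minimum at the reactant end of the path in the gas phase is 91.1 kcal/mol at B3LYP-D3(BJ)/def2-SVP, 90.9 kcal/mol at B3LYP/def2-SVP, 87.9 kcal/mol at M06-2X/def2-TZVP and 87.4 kcal/mol at ωB97M-V/def2-TZVP.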